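`c1ccc([C:5]#[N+:7][CH2-:8])cc1.CS[C:2]#[CH:4]>>CS[C:2]1=[CH:4][C:5](c2ccccc2)=[N:7][CH2:8]1`

`c1ccc([C:5]#[N+:7][CH2-:8])cc1.CC[C:2]#[CH:4]>>CC[C:2]1=[CH:4][C:5](c2ccccc2)=[N:7][CH2:8]1`

One class holds both reactions shown: taken from left to right as drawn, either one is a 1,3-dipolar cycloaddition of a nitrile ylide to an alkyne.

The single change between the two reactions is the group on C2: a methylthio group in the methylthio member, an ethyl group in the ethyl member. On the left-hand side of each stand two molecules. One is the nitrile ylide, with a phenyl group on C5, a triple bond from C5 to N7, and the methylene end C8 on N7. The other is an alkyne, whose triple bond C4-C2 carries hydrogen on C4 and the varied group on C2. On the right-hand side of each stands one molecule with a ring of five atoms. In both members, C5-C4 forms and C8-C2 forms, and these two new bonds close the ring through N7. The drawing shows no link between two atoms gone. C4-C2 is a double bond on the right-hand side, and the carbon-nitrogen triple bond of the ylide is a double bond there as well. The varied group sits directly on C2, an atom whose bonds change, on both sides: in the methylthio member through its sulfur atom, in the ethyl member through its methylene carbon. On the right-hand side, C2 is the ring atom that joins this group, C8 and C4.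

What is compared throughout is the electronic reaction energy at B3LYP-D3(BJ)/def2-SVP; for both members the reaction energy is taken between the separate, relaxed molecules of the two sides, right-hand side less left-hand side; reaction energies are ranked with their signs, the more negative being the lower, and not ranked at 1.0 kcal/mol or less apart; in the solvent model no structure is relaxed again: reactants and products stand as optimised in the gas phase.

The reaction energies in the gas phase are -97.3 kcal/mol (the methylthio member) and -93.4 kcal/mol (the ethyl member): a difference of 3.9 kcal/mol, and the methylthio member lies lower.

In a conductor-like polarizable continuum model of toluene the reaction energy of the methylthio member is -97.0 kcal/mol and that of the ethyl member -92.9 kcal/mol; the methylthio member's reaction energy is the lower of the two, by 4.1 kcal/mol.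

On paper, the ethyl member's reaction forwards and the methylthio member's backwards add up to an exchange, whose energy is the ethyl member's reaction energy less the methylthio member's.

From the gas phase to the conductor-like model of toluene, +0.3 kcal/mol is the shift of the methylthio member's reaction energy and +0.5 kcal/mol that of the ethyl member's; the difference between the two changes by 0.2 kcal/mol, from +3.9 kcal/mol to +4.1 kcal/mol.

Within the class (175 counted pairs from 187 reactions), a pair's difference changes by a median of 0.2 kcal/mol, against 0.6 kcal/mol for a reaction energy alone, both as sizes; in eight pairs out of ten the change is 0.3 kcal/mol or less; a lower member can be named in the gas phase in 99 pairs: in the conductor-like model of toluene the same member is lower in 93, the other in none, and the call is too close in 6; that count includes this pair.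

In the case of one more pair from this class, carry the difference in the gas phase over unchanged; eight times out of ten the difference in the conductor-like model of toluene lies within 0.3 kcal/mol of that; the ranking is kept in 93 of 99 ranked pairs; for a single reaction energy the median shift is 0.6 kcal/mol, two times the difference's 0.2 kcal/mol or more; agreement between the two settings is counted; the accuracy of the continuum model is a separate matter.

For this pair the rule is off by 0.2 kcal/mol, a miss within the 0.3 kcal/mol that covers eight pairs in ten; the ranking is the same both times: the methylthio member lies lower in the gas phase and in the conductor-like model of toluene.

How often such an estimate holds was counted on some computed cases of the class; for further cases it may hold less often.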